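Which groups sit on or next to the reacting atoms of `C/[N+:4]([CH2-:1])=[CH:6]\C#N.CO[C:3](C)=[CH2:8]>>CO[C@:3]1(C)[C@@H:6](C#N)[N:4](C)[CH2:1][CH2:8]1`?

As drawn, from left to right, this step is a 1,3-dipolar cycloaddition of an azomethine ylide to an alkene.

In the ylide `[CH2-:1]/[N+:4](C)=[CH:6]/C#N`, C6 bears a cyano group and a hydrogen and is double-bonded to N4. N4 bears a methyl group and a formal positive charge. C1 is a methylene end with a formal negative charge, bonded to N4. In the alkene `[CH2:8]=[C:3](C)OC`, C3 bears a methoxy group and a methyl group and is double-bonded to C8, a methylene end.

Which end of the ylide meets which end of the alkene? C6-C3 forms, joining the carbon with the cyano group to the carbon with the methoxy group. C1-C8 forms, joining the two methylene ends. C3-C8 and N4-C6 each drop to a single bond.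

What does the product look like? `CO[C@@:3]1(C)[CH2:8][CH2:1][N:4](C)[C@@H:6]1C#N` has a ring of five atoms: N4, C1, C8, C3 and C6. N4 and C1 carry no formal charge in it, and C3 and C6 are drawn as stereocentres.

Every barrier is taken from the separated molecules; no structure was relaxed in a solvent model: each such model acts on the gas-phase geometries as they are; the barriers told here are electronic energies, all at B3LYP-D3(BJ)/def2-SVP.

For this step the calculation gives a barrier of 2.8 kcal/mol in the gas phase and of 5.2 kcal/mol in a conductor-like polarizable continuum model of acetonitrile, a shift of +2.4 kcal/mol with the change of medium.

With 112 steps of this class counted, the median of the shifts is +2.4 kcal/mol, and +1.7 kcal/mol to +3.5 kcal/mol is the span of eight in ten; this step is one of the counted; it lies within that span.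

Where a further step of this class comes in, add 2.4 kcal/mol to its barrier in the gas phase to estimate the one in the conductor-like model of acetonitrile, plus or minus 1.1 kcal/mol, the span's greatest distance from the median; the margin tells how well the one medium's barrier can stand in for the other's, nothing on the continuum model's accuracy.

For the step at hand, 2.8 kcal/mol plus 2.4 kcal/mol gives 5.2 kcal/mol, the very value computed in the conductor-like model of acetonitrile, to the tenth; without the 2.4 kcal/mol of the rule the gap is 2.4 kcal/mol.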